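The bonds that change are read from the drawn step: `[CuH:1]<-1(<-[CH2:5]=[CH:2]1C(=O)N1CCN(CC1)C(Cn1c(=O)n(c2c(n(cn2)C)c1=O)C)=O)<-[C:4]1N(C=CN1c1c(cc(cc1C)C)C)c1c(cc(cc1C)C)C>>[Cu:1](<-[C:4]1N(c2c(C)cc(C)cc2C)C=CN1c1c(C)cc(cc1C)C)[C@@H:2]([CH3:5])C(N1CCN(CC1)C(=O)Cn1c(=O)n(C)c2ncn(C)c2c1=O)=O`. In the drawing C5-H1 forms, and Cu1-H1 and Cu1-C5 break. What happens here is an insertion of an alkene into a copper-hydrogen bond that leaves copper on the inner carbon.

The drawing gives the starting copper complex as follows. Cu1 carries H1 as a hydride and holds the alkene C2-C5 side-on. The ligands on Cu1 at the start include a dimesityl imidazolylidene carbene. This carbene lends electrons to Cu1 through C4, and each of its ring nitrogens bears a mesityl group. C5 is the terminal methylene carbon of the alkene. C2 carries one hydrogen and an amide group, and the chain behind that amide runs through a saturated diamine ring and ends in a fused nitrogen heterocycle with two carbonyl groups. In the end structure, C5 is a methyl group on C2, and C2 is drawn with a defined configuration.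

The source of both geometries and energies is OrbMol v2, a neural network potential; OrbMol v2 aims to copy ωB97M-V/def2-TZVPD, and a small network taught at this level on similar steps corrected geometries and energies alike.

The drawing leaves some matters open. Which alkene carbon takes the hydrogen? The drawing set the direction of addition, the calculation did not choose it, and the direction with Cu1 on C5 is not covered here. Could the hydride attack another group of the molecule before the alkene? Whether the hydride would take another group of the molecule first was not examined. Which spin state describes the copper complex along the step? All three points were calculated with paired spins, as a singlet.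

The geometry comes next, beginning with the bonds on Cu1. In the first minimum Cu1-H1 is 1.55 Å, at the transition state 1.56 Å. Cu1-C5 is 2.00 Å in the first minimum and 1.98 Å in the transition state. The alkene bond is followed in the same way. C2-C5 moves from 1.39 Å in the first minimum to 1.44 Å at the saddle point. Two further lengths complete the picture of the transition state. C5-H1 is 1.73 Å at the saddle, while Cu1-C4 is 1.92 Å in the transition state. Bond lengths at the end are not given, as too few were checked.

The energies complete the account. Zero-point energy is not part of the electronic energies, while a hydrogen moves in this step. Energies are gas-phase electronic energy, counted from the first minimum. The forward step passes over a 6.3 kcal/mol barrier. A single initial conformer stands behind the barrier. The end lies 25.3 kcal/mol below the start, and this leaves a barrier that comes to 31.6 kcal/mol for the way back.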